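As drawn, `C[C@:3](C(F)(F)F)([CH2:2][CH:9]=[CH2:7])[CH:5]=[CH2:4]` places four carbon groups on C3: a methyl group, a trifluoromethyl group, the vinyl arm that starts at C5 and the allyl arm that starts at C2. Neither C7 nor C4, the two methylene ends of the alkenes, carries a substituent. In the step that gives `C/[C:3](C(F)(F)F)=[CH:5]\[CH2:4][CH2:7][CH:9]=[CH2:2]`, C7-C4 forms and C2-C3 breaks. C9-C2 rises to a double bond, and C3-C5 rises to a double bond. C7-C9 drops to a single bond, and C5-C4 drops to a single bond. The reacting atoms form a ring of six atoms at the transition state, and its shape is a boat.

The forecaster reasoned that a bond to a carbon bearing four carbon groups should break more easily than in the unsubstituted parent. It thought that the trifluoromethyl group would pull density from C3 and weaken C2-C3. The boat shape was expected to cost eclipsing across the two changing bonds and a repulsion between the inner hydrogens on C5 and C9. For the reaction energy, the forecaster argued that a trisubstituted alkene in place of a terminal one should favour the product. It expected the trifluoromethyl group on a double-bond carbon to stabilise less than an alkyl group would.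

A convention comes before any energy: barriers are counted from the reactant at its lowest located minimum; unless something else is named they are given in electronic energy, in the gas phase, at ωB97M-V/def2-TZVP//B3LYP-D3(BJ)/def2-SVP. For this saddle point the calculation gives a barrier of 46.9 kcal/mol in electronic energy above the reactant at its lowest located minimum at ωB97M-V/def2-TZVP//B3LYP-D3(BJ)/def2-SVP in the gas phase. On the height of the step, the blind forecast of 39.0 kcal/mol for the barrier in electronic energy above the reactant at its lowest located minimum at ωB97M-V/def2-TZVP//B3LYP-D3(BJ)/def2-SVP in the gas phase lies 7.9 kcal/mol under the calculated value. The two sides of the reaction are separated by a -0.1 kcal/mol reaction energy in electronic energy between the separate, relaxed molecules of the two sides at ωB97M-V/def2-TZVP//B3LYP-D3(BJ)/def2-SVP in the gas phase. The blind forecast of -6.0 kcal/mol for the reaction energy in electronic energy between the separate, relaxed molecules of the two sides at ωB97M-V/def2-TZVP//B3LYP-D3(BJ)/def2-SVP in the gas phase lies 5.9 kcal/mol under the calculated value.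

The same saddle point can be quoted in other kinds of energy. With the vibrational ground level included, going from electronic energy to electronic energy with zero-point energy at B3LYP-D3(BJ)/def2-SVP in the gas phase lowers the barrier, counted from the reactant at its lowest located minimum, by 1.3 kcal/mol. The enthalpy of activation is the difference in heat content between the transition state and the reactant, thermal energy of motion included, at the chosen temperature. For this quantity, going from electronic energy to enthalpy at B3LYP-D3(BJ)/def2-SVP in the gas phase lowers the barrier, counted from the reactant at its lowest located minimum, by 1.7 kcal/mol, and the result is a barrier of 45.2 kcal/mol in enthalpy above the reactant at its lowest located minimum at ωB97M-V/def2-TZVP//B3LYP-D3(BJ)/def2-SVP in the gas phase. One step on, going from electronic energy to free energy (harmonic, 1 atm) at B3LYP-D3(BJ)/def2-SVP in the gas phase moves the barrier, counted from the reactant at its lowest located minimum, by 0.5 kcal/mol, which counts as about the same. When the low modes are treated after Grimme, going from electronic energy to free energy (low modes after Grimme, 1 atm) at B3LYP-D3(BJ)/def2-SVP in the gas phase moves the barrier, counted from the reactant at its lowest located minimum, by 0.8 kcal/mol, which counts as about the same. The change of standard state leaves a barrier of 46.2 kcal/mol in free energy (low modes after Grimme, 1 M) above the reactant at its lowest located minimum at ωB97M-V/def2-TZVP//B3LYP-D3(BJ)/def2-SVP in the gas phase.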